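The reactant `C/[N:2]=[C:4](\C(F)(F)F)[O:9][c:8]1ccc(-c2ccoc2)cc1` has a methyl group on N2, a trifluoromethyl group on C4, and an oxygen, O9, that links C4 to C8 of a six-membered carbon ring. C4 is doubly bonded to N2. Para to C8, the six-membered ring carries a furan ring, joined through a ring carbon that has no bond to the furan oxygen.

What stands at the other end of the step? The product `C[N:2]([C:4](C(F)(F)F)=[O:9])[c:8]1ccc(-c2ccoc2)cc1` keeps the methyl group on N2 and the trifluoromethyl group on C4, but C8 now stands on N2, and O9 is a carbonyl oxygen on C4. The imidate has become a tertiary amide.

Is anything gained or lost on the way? Nothing is: the two structures are isomers, neither bears a formal charge, and no hydrogen changes place. What moves is the whole aryl group, furan ring included, from one end of the three-atom chain O9, C4, N2 to the other.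

Which bonds must change for that? Count the neighbours. O9 starts with two, C8 and C4, and ends with C4 alone. N2 starts with two, the methyl carbon and C4, and ends with three, C8 among them. C4 keeps its three neighbours, and C8 has three on both sides, with one of them exchanged. So C8-N2 forms and C8-O9 breaks; O9-C4 rises to a double bond, and C4-N2 drops to a single bond. At C8 this is a swap of oxygen for nitrogen on a ring carbon that bears no hydrogen, and both rings stay intact as drawn.

How high is the saddle point between these two structures?

Energies are electronic, at B3LYP-D3(BJ)/def2-SVP; the barrier is counted from the minimum at the reactant end of the path; each number in a solvent rests on single points at the gas-phase geometries and is set against the gas phase; 0.5 kcal/mol or less counts as about the same. The calculation finds for this aryl transfer a barrier of 43.7 kcal/mol in the gas phase. With the conductor-like model, acetonitrile lowers the barrier by 0.6 kcal/mol; toluene lowers it by 0.3 kcal/mol: the second counts as about the same as in the gas phase. With SMD, acetonitrile lowers the barrier by 1.0 kcal/mol; toluene lowers it by 0.8 kcal/mol. For each solvent the two continuum models, the conductor-like one and SMD, give barriers within 0.5 kcal/mol of each other.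

By charge is meant the IAO charge. As drawn, C8 is the carbon of the six-membered ring that bears the oxygen in the reactant, O9 is that oxygen, C4 is the carbon with the trifluoromethyl group and N2 is the nitrogen with the methyl group; at them C8-N2 forms, C8-O9 breaks, O9-C4 rises to a double bond and C4-N2 drops to a single bond. At the transition state the labelled atoms bear about as much charge, signs aside, as at the reactant end of the path. Of every 100 steps computed alike whose labelled atoms bear about as much charge, signs aside, at the transition state, acetonitrile in the conductor-like model lowers the barrier in 46, leaves it about the same in 36 and raises it in 18: this step is one of the 46 with the lower barrier; in SMD acetonitrile lowers this step's barrier.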